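`C[C@H]1C[C@@H:1]2[CH:5]=[N:9][C@@:6]1(C)[N:4]=[N:7]2`

How far along its path does the saddle point of this step lie, and where does that stand among steps of its kind?

Begin with the bonds: C6-N4 and N7-C1 have to be broken, and the drawing marks no new connection between atoms, in the reaction `C[C@H]1C[C@@H:1]2[CH:5]=[N:9][C@@:6]1(C)[N:4]=[N:7]2>>C[C@H]1C[CH:1]=[CH:5][N:9]=[C:6]1C.[N:7]#[N:4]`. As drawn, from left to right, this step is a retro-Diels-Alder loss of dinitrogen from the bicyclic adduct of an azine and an alkene.

Now read the reactant, `C[C@H]1C[C@@H:1]2[CH:5]=[N:9][C@@:6]1(C)[N:4]=[N:7]2`, atom by atom. It is a bicycle with C1 and C6 as its bridgeheads, and three bridges of two atoms each run between them. One bridge is N4 and N7, joined by a double bond, with N4 on C6 and N7 on C1. A second bridge is C5 and N9, also joined by a double bond, with C5 on C1 and N9 on C6. The third bridge is saturated: a methylene carbon on C1 and a ring carbon bearing a methyl group on C6. Any two bridges make a six-membered ring with the bridgeheads, and the drawing holds three such rings.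

Next, look at what the reacting atoms bear. C6 carries a methyl group, and its ring neighbour in the saturated bridge carries a second methyl group. C1 carries a hydrogen, and its neighbour in the saturated bridge is the methylene carbon, which bears hydrogens alone. C5 carries one hydrogen. N4, N7 and N9 carry no group at all.

Now follow the atoms to the products. With C6-N4 and N7-C1 broken, N4 and N7 leave as `[N:7]#[N:4]`, and N4-N7 rises to a triple bond. Everything else stays in one six-membered ring, `C[C:6]1=[N:9][CH:5]=[CH:1]C[C@@H]1C`, made of C1, C5, N9, C6 and the two carbons of the saturated bridge. In that ring C1-C5 rises to a double bond, C5-N9 drops to a single bond, and C6-N9 rises to a double bond. C6 keeps its methyl group and C1 its hydrogen, and the methyl-bearing carbon of the saturated bridge keeps its group and its drawn configuration.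

How far, then, have C6-N4 and N7-C1 come at the saddle point?

How far a bond has come means the share that it has made of its change in Wiberg bond order between the path's two ends; energies are electronic, at B3LYP-D3(BJ)/def2-SVP, in the gas phase, counted from the minimum at the reactant end of the path. The barrier comes to 7.0 kcal/mol, the reaction energy to -34.1 kcal/mol. The saddle point in numbers: C6-N4 1.80 Å (bond order 0.57) and N7-C1 1.84 Å (bond order 0.57). At the saddle point the two breaking bonds have come 38% of their way on the mean; its class, 376 steps computed alike, has a median of 39%, with eight of ten from 36% to 42%: this step lies inside that span. Halved at the median of their reaction energies, -35.3 kcal/mol, these steps show a median of 38% at the saddle points of the more downhill half and of 39% in the other half: within a point of each other: in this class the two halves do not part; this step is of the less downhill half. Beside two other classes computed alike, from the most downhill on, each with its median reaction energy and the median of how far the bonds have come at its saddle points: this step's class, 376 steps: -35.3 kcal/mol, 39%; a 1,3-dipolar cycloaddition of a nitrone to a nitrile, 68 steps: -16.6 kcal/mol, 40%; an uncatalysed transfer of two hydrogens from an alcohol to a carbonyl group, 133 steps: +6.0 kcal/mol, 51%. In this step's class the bonds have come within 3 points of the class's median in eight of ten or more of the steps: so much to allow for on a next step of the class.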